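`CCC[C:3]1=[C:7](C(F)(F)F)[CH2:8][S:9](=O)(=O)[CH2:1]1`

Note to self, for when I come back to this one. On the ring: S9 carries two oxygens and sits between two methylene carbons, C1 and C8. C1 is bonded to C3, which bears the propyl group. C8 is bonded to C7, which bears the trifluoromethyl group. C3 and C7 are joined by the double bond, and that closes a five-membered ring. The two halves of the ring differ only in those two groups.

The reaction as drawn: `CCC[C:3]1=[C:7](C(F)(F)F)[CH2:8][S:9](=O)(=O)[CH2:1]1>>CCC[C:3]([C:7](C(F)(F)F)=[CH2:8])=[CH2:1].O=[S:9]=O`.

As drawn, from left to right, this step is a cheletropic loss of sulfur dioxide from a 3-sulfolene to a diene.

Reading the right side against the left: C8-S9 breaks and C1-S9 breaks, so two bonds break and the ring is gone. C3-C1 rises to a double bond, C8-C7 rises to a double bond, and C7-C3 drops to a single bond. Nothing new joins atoms that were apart in the ring. S9 leaves with both its oxygens, and the diene keeps the propyl group on C3 and the trifluoromethyl group on C7. Worth drawing the diene out once: C1, C3, C7 and C8 in a row, with the double bonds at the two ends and the single bond in the middle.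

Next come the expectations of a forecaster who saw these structures and no number of the calculation. The forecaster reasoned that both carbon-sulfur bonds should go in one stage through one saddle with no intermediate of any kind. The forecaster pictured partial positive charge on each carbon end as its bond to S9 stretched. It expected the propyl-bearing half of the ring to tolerate that charge better, a premise that is probably mistaken, since charge on C1 is shared with the trifluoromethyl-bearing C7, while charge on C8 is shared with the propyl-bearing C3. On the forecaster's premise, C1-S9 should lengthen first, and C8-S9 should lag. The forecaster judged the product side to lie roughly level with the reactant or slightly above it on the electronic surface. From that it concluded that the transition state would be central. The forecaster argued that breaking two carbon-sulfur bonds would be costly in electronic energy despite the diene conjugation and the sulfur dioxide fragment gained. It expected the trifluoromethyl group to raise that cost slightly and the propyl group to lower it slightly, and it thought the two would largely cancel.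

Now to the path itself. What I want from it: where the saddle point lies, how high it is, and where each bond to S9 stands on the way. Barriers are counted from the minimum at the reactant end of the path; unless something else is named they are given in electronic energy, in the gas phase, at B3LYP-D3(BJ)/def2-SVP. The bond orders are of Wiberg's kind, in the IAO basis.

The things to look at are the two bonds to S9, their lengths and orders, with the energy beside them. 2% into the stretch of the path in which the bonds change, the electronic energy at B3LYP-D3(BJ)/def2-SVP in the gas phase stands at 4.9 kcal/mol above the minimum at the reactant end of the path; C8-S9 is 1.90 Å long (bond order 0.69), C1-S9 is 1.86 Å long (0.71).

Where does the saddle point sit on this stretch? The transition state lies at 52% of the stretch of the path in which the bonds change. The blind forecast that the transition state would be central holds: judged by how far the bond changes have come, the transition state is central.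

How high is it? The calculation gives a barrier of 20.2 kcal/mol in electronic energy above the minimum at the reactant end of the path at B3LYP-D3(BJ)/def2-SVP in the gas phase. Beside it stands a barrier of 35.1 kcal/mol in electronic energy above the minimum at the reactant end of the path at ωB97M-V/def2-TZVP//B3LYP-D3(BJ)/def2-SVP in the gas phase. Concerning the height, the blind forecast of 34.0 kcal/mol for the barrier in electronic energy above the minimum at the reactant end of the path at B3LYP-D3(BJ)/def2-SVP in the gas phase was 13.8 kcal/mol too high.

Where does each of C8-S9 and C1-S9 reach its midpoint? C8-S9 is half changed at 44% of the stretch of the path in which the bonds change, and C1-S9 is half changed at 52% of that stretch. On the sequence, the blind forecast that C1-S9 would change before C8-S9 along the path has the numbers leaning against it: they put C8-S9 ahead, though not by enough on every measure for a firm call. As for the shape of the path, the forecast that the path would run in one stage holds: the path has a single stage.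

Past the saddle point, look again at the same two bonds and at the energy. 73% into the stretch of the path in which the bonds change, the electronic energy at B3LYP-D3(BJ)/def2-SVP in the gas phase stands at 16.3 kcal/mol above the minimum at the reactant end of the path; C8-S9 is 2.64 Å long (bond order 0.12), C1-S9 is 2.47 Å long (0.19). The point at 73% of that stretch is not the path's end: its energy stands 13.9 kcal/mol above the minimum at the product end of the path. The step as a whole has a 2.4 kcal/mol reaction energy in electronic energy between the minima at the two ends of the path at B3LYP-D3(BJ)/def2-SVP in the gas phase. The def2-SVP basis is too small for the bonds of oxidised sulfur. This step's reaction energy is better taken from ωB97M-V/def2-TZVP, which on the same geometries gives +14.9 kcal/mol.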